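The bonds to be made in `N#CC[C:9]#[N+:3][S-:7].c1csc([CH:6]=[O:2])c1>>N#CC[C:9]1=[N:3][S:7][C@H:6](c2cccs2)[O:2]1` are C9-O2 and S7-C6, and the bonds that keep their atoms but give up bond order are C9-N3 and O2-C6. As drawn, from left to right, this step is a 1,3-dipolar cycloaddition of a nitrile sulfide to a carbonyl group. On the left stands `N#CC[C:9]#[N+:3][S-:7]`, the nitrile sulfide, in which C9 is triply bonded to N3, with a formal positive charge on N3 and a formal negative charge on the terminal S7. A cyanomethyl group stands on C9, its methylene carbon lying between C9 and the carbon of the cyano group. The partner is `[O:2]=[CH:6]c1cccs1`, an aldehyde with C6 double-bonded to O2. C6 bears one hydrogen and a thiophene ring, joined through the ring carbon next to the ring sulfur. On the right stands one molecule, `N#CC[C:9]1=[N:3][S:7][C@H:6](c2cccs2)[O:2]1`, with a five-membered ring made of C9, N3, S7, C6 and O2. In that ring C9-N3 is a double bond, and O2-C6 drops to a single bond. The formal charges on N3 and S7 are gone, and the product is drawn neutral. C6 is drawn as a stereocentre on the product side, in one configuration. A reaction energy here is the product side's energy less the reactant side's, taken between the separate, relaxed molecules of the two sides; throughout this class two molecules become one; the geometries, the harmonic frequencies and the energies all come from one level, B3LYP-D3(BJ)/def2-SVP in the gas phase. This step's reaction energy: -33.8 kcal/mol in electronic energy, -30.4 kcal/mol with zero-point energy; the correction is +3.4 kcal/mol. Zero-point energy is what vibrations hold even at absolute zero; one molecule made from two has more vibrations than the two had together. Over 22,029 computed steps of every class in which two molecules become one (up to 28 non-hydrogen atoms), the corrections centre on a median of +4.5 kcal/mol, with four in five between +3.4 kcal/mol and +5.6 kcal/mol; a step of an unknown class can go by this: add 4.5 kcal/mol to its electronic reaction energy, give or take 1.1 kcal/mol. That margin comes from the classes counted, most of them cycloadditions, and holds less often outside them. Set apart as this class, 63 counted steps show a median correction of +3.7 kcal/mol, with +3.1 kcal/mol to +4.6 kcal/mol for four in five; the step told here stands inside that range. To estimate the reaction energy with zero-point energy of a further step of this class, add 3.7 kcal/mol to its electronic reaction energy and allow 0.9 kcal/mol (how far that range reaches from its median); both margins are on the correction between the two kinds of energy, neither on the level's own error. On this step the coarser rule gives -29.3 kcal/mol against -30.4 kcal/mol computed: 1.1 kcal/mol apart, inside the coarser rule's margin of 1.1 kcal/mol. The class's rule, worked likewise: -33.8 kcal/mol plus 3.7 kcal/mol gives -30.1 kcal/mol, 0.3 kcal/mol from the computed -30.4 kcal/mol, inside the class's margin of 0.9 kcal/mol; on this step the class's rule is the closer of the two. This step's electronic reaction energy is better taken from ωB97M-V/def2-TZVP, which on the same geometries gives -42.4 kcal/mol.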